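Start with what is drawn. The diene is the furan `CC[c:2]1o[cH:5][cH:3][cH:1]1`: C2 carries an ethyl group, C5 carries only a hydrogen, and both sit next to the ring oxygen. Its partner is `O=C[C:8](Br)=[CH2:4]`, where C8 bears both the bromine and the aldehyde group and C4 is a plain methylene end. In the product `CC[C@:2]12O[C@H:5]([CH:3]=[CH:1]1)[C@@:8](Br)(C=O)[CH2:4]2` the bonds C2-C4 and C5-C8 are new bonds, C1-C3 rises to a double bond, C1-C2, C3-C5 and C4-C8 drop to single bonds, and the oxygen ends up as a bridge across the new carbocycle. The reacting atoms form a ring of six atoms at the saddle point, in the exo arrangement, with the aldehyde carbonyl group s-cis to the reacting C4-C8 double bond.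

The forecaster reasoned that the furan and the bromo aldehyde are a good electronic pair. It reasoned that the furan would pay for giving up its cyclic conjugation, and that the barrier should therefore exceed that of a simple open-chain diene. For the reaction energy the forecaster thought that the gain of two sigma bonds for two pi bonds would be offset by that same loss and by the cost of the bridged skeleton.

Before any energy, the convention: what follows is electronic energy at ωB97M-V/def2-TZVP on geometries from B3LYP-D3(BJ)/def2-SVP in the gas phase wherever nothing else is named, with each barrier counted from the separated molecules. For this saddle point the calculation gives a barrier of 16.1 kcal/mol in electronic energy above the separated molecules at ωB97M-V/def2-TZVP//B3LYP-D3(BJ)/def2-SVP in the gas phase. The blind forecast of 18.0 kcal/mol for the barrier in electronic energy above the separated molecules at ωB97M-V/def2-TZVP//B3LYP-D3(BJ)/def2-SVP in the gas phase lies 1.9 kcal/mol over the calculated value and counts as a hit. On the product side, the blind forecast of -11.0 kcal/mol for the reaction energy in electronic energy between the separate, relaxed molecules of the two sides at ωB97M-V/def2-TZVP//B3LYP-D3(BJ)/def2-SVP in the gas phase lies 4.4 kcal/mol over the calculated value.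

The same saddle point carries other numbers. With vibrations included, going from electronic energy to electronic energy with zero-point energy at B3LYP-D3(BJ)/def2-SVP in the gas phase raises the barrier, counted from the separated molecules, by 1.3 kcal/mol. The enthalpy of activation is the heat content of the transition state minus that of the starting point, thermal energy included. For that quantity, going from electronic energy to enthalpy at B3LYP-D3(BJ)/def2-SVP in the gas phase moves the barrier, counted from the separated molecules, by 0.8 kcal/mol, which counts as about the same. The free energy version is a barrier of 31.1 kcal/mol in free energy (harmonic, 1 atm) above the separated molecules at ωB97M-V/def2-TZVP//B3LYP-D3(BJ)/def2-SVP in the gas phase. Treating the low modes differently yields a barrier of 31.4 kcal/mol in free energy (low modes after Grimme, 1 atm) above the separated molecules at ωB97M-V/def2-TZVP//B3LYP-D3(BJ)/def2-SVP in the gas phase, and the change of standard state leaves a barrier of 29.5 kcal/mol in free energy (low modes after Grimme, 1 M) above the separated molecules at ωB97M-V/def2-TZVP//B3LYP-D3(BJ)/def2-SVP in the gas phase.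

The other question is where the count starts. From the other zero the result is a barrier of 20.8 kcal/mol in electronic energy above the complex of the two partners at ωB97M-V/def2-TZVP//B3LYP-D3(BJ)/def2-SVP in the gas phase.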